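The step as drawn: `C/[N:6]=[N+:7](\C)[N-:2]C(=O)C(F)(F)F.CO[C:5](C)=[CH2:9]>>CO[C@@:5]1(C)[N:6](C)[N:7](C)[N:2](C(=O)C(F)(F)F)[CH2:9]1`. The step drawn here, read from left to right, is a 1,3-dipolar cycloaddition of an azimine to an alkene.

Start with what sits on the reacting atoms. The azimine is an open chain of three nitrogens, with N7 in the middle and N6 and N2 at the ends. N6 carries a methyl group and is double-bonded to N7. N7 carries a second methyl group and the formal plus charge. N2 carries the formal minus charge and a trifluoroacetyl group, attached through its carbonyl carbon. The alkene partner is a methyl enol ether. Its C5 bears a methoxy group and a methyl group, and its C9 is a methylene end with two hydrogens.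

Two bonds form. N6-C5 joins the methyl-bearing end of the chain to the carbon with the methoxy group, and N2-C9 joins the acylated end of the chain to the methylene carbon. The N6-N7 bond drops to a single bond, and the C5-C9 bond drops to a single bond. The product is a neutral five-membered ring made of three nitrogens and two carbons, with no formal charges left on any atom. In that ring C5 holds four different groups, namely methoxy, methyl, N6 and C9, and the product is drawn with one defined configuration at that carbon.

The barriers told here are electronic energies, all at B3LYP-D3(BJ)/def2-SVP; every barrier is taken from the separated molecules; the structures are the gas-phase ones throughout, and a solvent model is laid on them in single-point calculations. For this step a barrier of 7.8 kcal/mol in the gas phase stands beside one of 14.1 kcal/mol in a conductor-like polarizable continuum model of acetonitrile; that makes a shift of +6.3 kcal/mol. With 203 steps of this class counted, the shifts centre on a median of +4.1 kcal/mol, with eight of ten inside +1.7 kcal/mol to +6.3 kcal/mol; this step belongs to those counted and lies at the upper edge of that span. For a further step that belongs to this class, the barrier in the gas phase plus 4.1 kcal/mol serves as the estimate of the one in the conductor-like model of acetonitrile; that estimate has a margin of 2.4 kcal/mol, the span's greatest distance from the median; what the margin covers is the shift's spread among the counted steps, not a model's error; more than half of the median shift is margin here (2.4 kcal/mol of 4.1 kcal/mol): the direction carries to a further step, the size much less so. For the step at hand, 7.8 kcal/mol plus 4.1 kcal/mol gives 11.9 kcal/mol, beside 14.1 kcal/mol computed in the conductor-like model of acetonitrile, and that leaves 2.2 kcal/mol, inside the margin; without the 4.1 kcal/mol of the rule the gap is 6.3 kcal/mol. With the geometries unchanged, a better level, ωB97M-V/def2-TZVP, gives this step a gas-phase barrier of 17.8 kcal/mol.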